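In `CC(C)C[C:1](=[CH2:4])[CH2:7][N:2]=[N+:9]=[N-:8]>>CC(C)C[C:1]([CH2:4][N:8]=[N+:9]=[N-:2])=[CH2:7]`, the bond N8-C4 has to be made and the bond N2-C7 broken.

As drawn, from left to right, this step is a [3,3]-sigmatropic shift of an allylic azide (Winstein rearrangement). The molecules on the two sides of this step are the same, though atoms have changed places: the step is degenerate.

What is the reactant? It is an open-chain alkene with two substituents on C1. C1 carries a double bond to the methylene end C4, an isobutyl group, and the methylene carbon C7. C7 bears the azide chain through N2. N9 is the central, positively charged nitrogen of that chain, and N8 is its terminal, negatively charged nitrogen.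

Where are the reacting atoms? C1 lies between C4 and C7, and N9 lies between N2 and N8. C4 and C7 each bear two hydrogens, and the isobutyl group stands on C1, the central carbon of the allyl unit.

What is new in the product? N8 is bonded to C4, which now bears the azide chain, and N2 is the terminal, negatively charged nitrogen. C1-C4 drops to a single bond, and C7-C1 rises to a double bond, with C7 as the new methylene end.

Counted from the reactant at its lowest located minimum: electronic energies, gas phase, geometries from B3LYP-D3(BJ)/def2-SVP throughout. From B3LYP-D3(BJ)/def2-SVP to B3LYP-D3(BJ)/def2-TZVP this step's barrier goes from 26.4 kcal/mol to 23.6 kcal/mol: by -2.8 kcal/mol. In its class 141 steps are computed alike, median move -2.2 kcal/mol; eight of ten are found in the span from -2.7 kcal/mol to -1.6 kcal/mol: this step lies under the lower end of that span. For a next step computed alike, put the B3LYP-D3(BJ)/def2-TZVP barrier at the B3LYP-D3(BJ)/def2-SVP barrier plus the class's median, allowance 0.6 kcal/mol: the sum lay that near in eight of ten or more of the steps counted. With no median added, this step's two barriers, 26.4 kcal/mol and 23.6 kcal/mol, are 2.8 kcal/mol apart; once the median is added the distance is 0.6 kcal/mol (the sum: 24.2 kcal/mol): within the allowance; the allowance is the longer of the span's two sides from the median, so a step beyond the end nearer the median can still lie within the allowance. This step is itself among the 141 steps counted.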